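`CC[CH:7]=[N+:9]=[N-:6].CC(C)N(C)[C:8]#[N:4]`

The ring in which the bonds change holds five atoms: C7, N9, N6, N4 and C8. The ethyl member shows them in its labelled reaction, `CC[CH:7]=[N+:9]=[N-:6].CC(C)N(C)[C:8]#[N:4]>>CC[C@@H:7]1[N:9]=[N:6][N:4]=[C:8]1N(C)C(C)C`. C7-C8 is one new bond, N6-N4 is the other, and the ring closes through both. C7-N9 drops to a single bond. C8-N4 is drawn triple in `CC(C)N(C)[C:8]#[N:4]` and double in the ring. In the product, C7 stands between N9 and C8 and holds one hydrogen and one open-chain group; C8 holds the nitrogen with its methyl and isopropyl groups.

The second member keeps `CC(C)N(C)C#N` and replaces `CCC=[N+]=[N-]` by `CC(=O)C=[N+]=[N-]`, giving `CC(=O)[CH:7]=[N+:9]=[N-:6].CC(C)N(C)[C:8]#[N:4]>>CC(=O)[C@@H:7]1[N:9]=[N:6][N:4]=[C:8]1N(C)C(C)C`. The one change is the group on C7, ethyl in one member and acetyl in the other. It sits directly on a ring atom, at one end of the new bond C7-C8. What does this exchange do to the barrier? How far into the ring does it reach, and where does the step end?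

What follows is electronic energy at ωB97M-V/def2-TZVP on geometries from B3LYP-D3(BJ)/def2-SVP in the gas phase, with each barrier counted from the separated molecules, wherever nothing else is named. For the two barriers, going from the ethyl member to the acetyl member raises the barrier in electronic energy above the separated molecules at ωB97M-V/def2-TZVP//B3LYP-D3(BJ)/def2-SVP in the gas phase by 5.0 kcal/mol, from 19.3 kcal/mol to 24.3 kcal/mol.

Each transition state can now be read bond by bond, and the bond orders are of Wiberg's kind, in the IAO basis, at B3LYP-D3(BJ)/def2-SVP. C7-C8 ends on the atom that carries the varied group. How far has it come in each member? The two members are about the same in the mean share of their change in bond order that the two forming bonds have made and the share of its change in bond order that C7-C8 has made, all at the transition state. Then comes N6-N4, joined to C7 through N9. Within the ethyl member, C7-C8 is further along than N6-N4 at the transition state of the ethyl member. Across the pair, the share of its change in bond order that N6-N4 has made at the transition state of the ethyl member, 23%, is smaller than that at the transition state of the acetyl member, 30%.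

How evenly do the two new bonds change in each member? The synchronicity at the transition state of the ethyl member, 0.73, is smaller than that at the transition state of the acetyl member, 0.84. And where on the path does each transition state stand? The transition state is early in both members.

For the closed ring, the reaction energy in electronic energy between the separate, relaxed molecules of the two sides at ωB97M-V/def2-TZVP//B3LYP-D3(BJ)/def2-SVP in the gas phase for the acetyl member, -19.0 kcal/mol, is higher than that for the ethyl member, -28.2 kcal/mol. The optimisation itself supplies a second pair of barriers: the barrier in electronic energy above the separated molecules at B3LYP-D3(BJ)/def2-SVP in the gas phase for the ethyl member, 16.1 kcal/mol, is lower than that for the acetyl member, 20.0 kcal/mol.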